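Let us put both pairs on the board and simply read them. In each pair one molecule is `C[C:7](C)=[C:6]=O`: two methyl groups sit on C7, and C6 is the carbonyl carbon beside it. The partner is `O=[C:5]=[CH:9]C(F)(F)F` in the trifluoromethyl member and `CC(C)[CH:9]=[C:5]=O` in the isopropyl member: C5 is its carbonyl carbon, and C9 carries a hydrogen and the group that we vary. Two bonds form, C7-C5 and C6-C9. C7-C6 drops to a single bond, and C9-C5 drops to a single bond too. The products, `C[C:7]1(C)[C:6](=O)[CH:9](C(F)(F)F)[C:5]1=O` and `CC(C)[CH:9]1[C:6](=O)[C:7](C)(C)[C:5]1=O`, each hold a four-membered ring with two carbonyl groups on it. The one change, then, stands on C9, an atom that gains a bond; all else on the board is the same in both pairs.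

What should such a change do? The forecaster reasoned that C7 would attack C5 and that C6 would then close onto C9. The forecaster reasoned that the barrier would depend mainly on how electrophilic C5 would be and how well C9 would accommodate negative charge. The forecaster judged that an isopropyl group would be weakly donating and would raise the energy of the fragment around C9. It expected a trifluoromethyl group to make C5 markedly more electrophilic and to stabilize the charge on C9. The forecaster concluded that the trifluoromethyl member should have the lower barrier, and it guessed the size of the gap as well.

Energies are given in electronic energy at ωB97M-V/def2-TZVP//B3LYP-D3(BJ)/def2-SVP in the gas phase, unless something else is named, and a barrier is counted from the separated molecules. On the direction of the effect, the blind forecast that the trifluoromethyl member would have the lower barrier holds: the barrier in electronic energy above the separated molecules at ωB97M-V/def2-TZVP//B3LYP-D3(BJ)/def2-SVP in the gas phase for the isopropyl member, 15.2 kcal/mol, is higher than that for the trifluoromethyl member, 11.9 kcal/mol. The blind forecast of 4.0 kcal/mol for the gap by which the trifluoromethyl member would lie below the other, both barriers taken in electronic energy above the separated molecules at ωB97M-V/def2-TZVP//B3LYP-D3(BJ)/def2-SVP in the gas phase, came out 0.7 kcal/mol too large, which counts as a hit. For the two pairs on our board, the barrier in electronic energy above the separated molecules at ωB97M-V/def2-TZVP//B3LYP-D3(BJ)/def2-SVP in the gas phase of the trifluoromethyl member lies 3.3 kcal/mol below that of the isopropyl member.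

Now we open up each transition state and go through the bonds one at a time. Charges are IAO charges and bond orders are Wiberg bond orders in the IAO basis, at B3LYP-D3(BJ)/def2-SVP. We begin at C9, the atom that carries the change, with its new bond to C6. The two members are about the same in the share of its change in bond order that C6-C9 has made, the charge on C7 and the charge on C6, all at the transition state. Across the ring stands the other new bond, C7-C5. The share of its change in bond order that C7-C5 has made at the transition state of the trifluoromethyl member, 75%, is larger than that at the transition state of the isopropyl member, 67%. Next we compare the two new bonds inside each structure. At the transition state of the trifluoromethyl member, C7-C5 is further along than C6-C9, and C7-C5 is further along than C6-C9 at the transition state of the isopropyl member.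

What remains are the charges on the two reacting atoms of the partner. At C9, the charge on C9 at the transition state of the isopropyl member, -0.33 e, is more positive than that at the transition state of the trifluoromethyl member, -0.41 e. At C5, the charge on C5 at the transition state of the isopropyl member, 0.29 e, is more negative than that at the transition state of the trifluoromethyl member, 0.32 e.

Where does the step end? The reaction energy in electronic energy between the separate, relaxed molecules of the two sides at ωB97M-V/def2-TZVP//B3LYP-D3(BJ)/def2-SVP in the gas phase for the trifluoromethyl member, -29.1 kcal/mol, is higher than that for the isopropyl member, -32.5 kcal/mol. And the barriers at the level of the geometries? The barrier in electronic energy above the separated molecules at B3LYP-D3(BJ)/def2-SVP in the gas phase for the trifluoromethyl member, 9.1 kcal/mol, is lower than that for the isopropyl member, 11.8 kcal/mol.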